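The bonds that have to be made and broken in this case stand in the reaction `COc1ccc([N:1]2[CH2:2][C:4]2(C#N)C#N)cc1>>COc1ccc([N+:1](=[CH2:2])[C-:4](C#N)C#N)cc1`. The starting molecule is neutral and is built on a three-membered ring of one nitrogen and two carbons. N1 is the ring nitrogen, and it bears a para-methoxyphenyl group: a benzene ring joined directly to the nitrogen, with a methoxy group on the ring carbon opposite the point of attachment. C2 is a ring methylene carbon, with two hydrogens and no other substituent. C4 is the other ring carbon and bears two cyano groups, both on that same atom, and its remaining two bonds run to C2 and to N1. The methylene carbon and the dicyano-substituted carbon are direct neighbours in the ring, and each is also attached to the aryl-bearing nitrogen. In the step, C4-C2 breaks, and no bond forms between atoms that were apart. The ring opens to a chain of three atoms with N1 in the middle. N1-C2 rises to a double bond, and N1 now bears a formal positive charge. C4 now bears a formal negative charge. 49 reactions that we have computed ourselves make up a card (a summary in numbers, counted over reactions of one class) of this reaction's class: each is, as drawn, a ring opening of an aziridine to an azomethine ylide; all of them start from an aziridine-2,2-dicarbonitrile with an aryl or hetaryl group on nitrogen. Energies are electronic energies at ωB97M-V/def2-TZVP//B3LYP-D3(BJ)/def2-SVP in the gas phase; a barrier counts from the minimum at the reactant end of the path. On the card the middle eight tenths of the barriers run from 32.1 kcal/mol to 33.5 kcal/mol, around a median of 32.6 kcal/mol. For a member left out, the estimate by the others' median lies 0.6 kcal/mol from its calculated barrier on the mean; it comes within two kcal/mol for 98% of the members. Left out in its turn, this reaction is given 32.6 kcal/mol. Computed, this reaction's barrier comes to 31.7 kcal/mol. This barrier lies under the lower end of the span in which eight of ten of the card's barriers lie. Estimate and calculation lie 0.9 kcal/mol apart, the estimate too high; on the mean the card errs by 0.6 kcal/mol, so this miss is the larger. At the saddle point, for C4-C2 the card's middle eight tenths run from 2.00 Å to 2.02 Å, the card's estimate is 2.01 Å, the calculated length 1.99 Å.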